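Look at what sits on the reacting atoms in `C=C1N(C)[C@@:3]2(C)[CH-:5][N@@H+:4]12>>C=C1N(C)[C:3](C)=[CH:5][NH:4]1`: C3 bears a methyl group, C5 a single hydrogen and a formal negative charge, N4 a single hydrogen and a formal positive charge. In this step, as in every member of its class, a carbon-nitrogen bond breaks and a carbon-carbon single bond becomes a double bond; the members are steps that start from one molecule, all from a public data set and recomputed here. Membership goes by the changing bonds and by which of them share an atom, not by what else the molecule bears; the largest member has 10 non-hydrogen atoms.

What is the reactant, then? It is a system of two fused rings: a three-membered ring of C3, C5 and N4, and a four-membered ring of C3, N4 and two further atoms, a carbon and a second nitrogen. You will see that the two rings share the bond N4-C3. What lies next door to the reacting atoms? C3 is bonded to that second nitrogen, which carries a methyl group of its own. N4 is bonded to the ring carbon between the two nitrogens, and that carbon carries an exocyclic methylene group. Which bonds change? N4-C3 breaks, and C3-C5 rises to a double bond. At the saddle point, C3, C5 and N4 make a ring of three atoms. And what do you get? The product is a single five-membered ring holding the new double bond C3-C5, with N4 and C5 now formally neutral.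

Gas phase, electronic energies, barriers from the minimum at the reactant end of the path; the geometries come from B3LYP-D3(BJ)/def2-SVP. 8.3 kcal/mol at B3LYP/def2-SVP, 8.5 kcal/mol at B3LYP-D3(BJ)/def2-SVP: this step's barrier moves by +0.2 kcal/mol between the two. Over 87 steps of the class, computed alike, that change has a median of +0.2 kcal/mol; its middle eight tenths run from -0.1 kcal/mol to +0.5 kcal/mol: this step lies inside that span. The class's median move is small, +0.2 kcal/mol, so it is the allowance that counts; the barrier at B3LYP-D3(BJ)/def2-SVP of a next step computed alike is estimated by its barrier at B3LYP/def2-SVP with the class's median added, give or take 0.3 kcal/mol: it held in eight of ten or more of these steps. On this step itself the barrier at B3LYP/def2-SVP lies 0.2 kcal/mol from the one at B3LYP-D3(BJ)/def2-SVP; the median added brings it to 8.5 kcal/mol, 0.0 kcal/mol away: within the allowance. The 87 steps counted include this step.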